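In the labelled reaction `C[C@H:5]1[CH:3]=[C:1](F)[CH2:7][O:9][C:4]1=O>>C/[CH:5]=[CH:3]\[C:1](F)=[CH2:7].O=[C:4]=[O:9]`, a methyl group and one hydrogen sit on C5, one hydrogen sits on C3, a fluorine sits on C1, two hydrogens sit on C7, and a doubly bonded oxygen sits on C4. The reactant `C[C@H:5]1[CH:3]=[C:1](F)[CH2:7][O:9][C:4]1=O` is a ring of six atoms, read in order as C5, C3, C1, C7, O9, C4 and back to C5. As drawn, from left to right, this step is a retro-hetero-Diels-Alder loss of carbon dioxide from a 3,6-dihydro-2-pyranone to a diene.

C5 is a stereocentre as drawn, and it stands between the carbonyl carbon C4 and the alkene carbon C3. C7 is a methylene group, and it stands between the alkene carbon C1 and the ring oxygen O9. The ester group of the ring consists of C4, O9 and the doubly bonded oxygen. It is joined to the remaining ring atoms at two places: through C5-C4 on its carbon side and through C7-O9 on its oxygen side.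

Those two single bonds are the ones that go: C5-C4 breaks, and C7-O9 breaks. No bond forms between atoms that were apart in the reactant. The methyl group sits directly on C5, one end of the bond C5-C4. The other end of that bond is the carbonyl carbon. The bond C7-O9 has only hydrogens as further groups on its carbon end, and the fluorine sits on C1, the neighbour of that carbon.

The four carbons C5, C3, C1 and C7 stay joined as a chain and become the diene `[CH2:7]=[C:1](F)/[CH:3]=[CH:5]\C`. C5-C3 rises to a double bond, C1-C7 rises to a double bond, and C3-C1 drops to a single bond. The ester group leaves as `O=[C:4]=[O:9]`, in which O9-C4 rises to a double bond and C4 carries two doubly bonded oxygens. In the diene the methyl group remains on C5, at one end of the chain of four carbons, and C7 is the methylene group at the other end. The fluorine remains on C1, an inner carbon of the diene. As drawn, the methyl group and C1 stand cis across the double bond C5-C3, and C5 is no longer a stereocentre.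

A bond's progress is the share made of its change in Wiberg bond order from end to end of the path; the energies, electronic, in the gas phase, at B3LYP-D3(BJ)/def2-SVP, count from the minimum at the reactant end of the path. The step has a barrier of 46.5 kcal/mol and a reaction energy of -4.5 kcal/mol. The saddle point has C5-C4 at 1.77 Å (bond order 0.61) and C7-O9 at 2.15 Å (bond order 0.32). At the saddle point the two breaking bonds have come 51% of their way on the mean; its class, 409 steps computed alike, has a median of 53%, with eight of ten from 50% to 56%: this step lies at the lower edge of that span, within a point of its end. These steps split at their median reaction energy, -0.4 kcal/mol: the half with the lower reaction energies has its saddle points at a median of 53%, the other half at 54%: within a point of each other: in this class the two halves do not part; this step is of the half with the lower reaction energies. Three classes computed alike, in the order of their median reaction energies, each with that median and with the median of how far the bonds have come at its saddle points: 67 steps of the kind an allylboration of an aldehyde: -36.4 kcal/mol, 38%; 90 steps of the kind a [3,3]-sigmatropic rearrangement of an allylic imidate to an amide (the Overman type): -19.1 kcal/mol, 45%; this step's own class, 409 steps: -0.4 kcal/mol, 53%. Over the steps of this step's class the bond in C5-C4's place is the further along at the saddle point in 0 of every 100, the one in C7-O9's place in 100; in 0 the two are level or no call can be made; in this step C7-O9 is the further along. In this step's class the bonds have come within 3 points of the class's median in eight of ten or more of the steps: so much to allow for on a next step of the class.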